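Start with the reaction as drawn, and read it with me: `CC[C:9]#[N+:2][CH2-:1].C[C:7]#[C:8]C1CCC1>>CC[C:9]1=[N:2][CH2:1][C:8](C2CCC2)=[C:7]1C`. On the left you have `CC[C:9]#[N+:2][CH2-:1]`, with an ethyl group on C9, a bare methylene end at C1, and N2 between them. In the alkyne `C[C:7]#[C:8]C1CCC1`, a methyl group sits on C7 and a cyclobutyl ring on C8. Which atoms get joined? C9-C7 forms and C1-C8 forms, so a ring closes. The product is `CCC1=NCC(C2CCC2)=C1C`.

Now make the one change. Swap the cyclobutyl ring for a pentafluorophenyl ring, and the alkyne becomes `C[C:7]#[C:8]c1c(F)c(F)c(F)c(F)c1F`, with the product `CC[C:9]1=[N:2][CH2:1][C:8](c2c(F)c(F)c(F)c(F)c2F)=[C:7]1C`. Where does the change sit? Directly on C8, an atom that gains a bond in this step.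

What would you expect from the structures alone? The forecaster reasoned that this dipole would donate electrons into the alkyne, and that the empty orbital of the alkyne would control the barrier. A weakly donating cyclobutyl ring should offer no low-lying acceptor. The pentafluorophenyl ring should pull on the triple bond through its five fluorines and lower that empty orbital. The forecaster expected the pentafluorophenyl member to have the lower barrier, and it guessed how wide the gap would be.

Now for the energies: the setting, unless another is named: electronic energy, ωB97M-V/def2-TZVP//B3LYP-D3(BJ)/def2-SVP, the gas phase, with a barrier measured from the complex of the two partners. The blind forecast that the pentafluorophenyl member would have the lower barrier holds: the barrier in electronic energy above the complex of the two partners at ωB97M-V/def2-TZVP//B3LYP-D3(BJ)/def2-SVP in the gas phase for the cyclobutyl member, 15.6 kcal/mol, is higher than that for the pentafluorophenyl member, 11.1 kcal/mol. On the size of the difference, the blind forecast of 3.0 kcal/mol for the gap by which the pentafluorophenyl member would lie below the other, both barriers taken in electronic energy above the complex of the two partners at ωB97M-V/def2-TZVP//B3LYP-D3(BJ)/def2-SVP in the gas phase, came out 1.5 kcal/mol too small, which counts as a hit. In the calculation, then, the barrier in electronic energy above the complex of the two partners at ωB97M-V/def2-TZVP//B3LYP-D3(BJ)/def2-SVP in the gas phase of the cyclobutyl member lies 4.5 kcal/mol above that of the pentafluorophenyl member.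

What do the two transition states look like? One convention for you here: by bond order is meant the Wiberg bond order in the IAO basis, by charge the IAO charge, at B3LYP-D3(BJ)/def2-SVP.

The group stands on C8. The bond to ask about next is C1-C8. Here C1-C8 at the transition state of the cyclobutyl member, 2.52 Å, is shorter than that bond at the transition state of the pentafluorophenyl member, 2.65 Å. Now turn to the methyl end of the alkyne and to C9-C7: C9-C7 at the transition state of the cyclobutyl member, 2.43 Å, is longer than that bond at the transition state of the pentafluorophenyl member, 2.33 Å. Inside the cyclobutyl member, C9-C7 at the transition state of the cyclobutyl member, 2.43 Å, is shorter than C1-C8, 2.52 Å, and C1-C8 and C9-C7 are about equally far along at the transition state of the cyclobutyl member. Inside the pentafluorophenyl member, C1-C8 at the transition state of the pentafluorophenyl member, 2.65 Å, is longer than C9-C7, 2.33 Å. How far along is the step as a whole? The transition state is early in both members.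

What sits on the reacting atoms? Take C7, the atom that carries the methyl group: the charge on C7 at the transition state of the cyclobutyl member, -0.07 e, is more negative than that at the transition state of the pentafluorophenyl member, -0.01 e. For the remaining carbons, the two members are about the same in the charge on C9, the charge on C1 and the charge on C8, all at the transition state.

And where does each path end? Computed over the full path, the reaction energy in electronic energy between the minima at the two ends of the path at ωB97M-V/def2-TZVP//B3LYP-D3(BJ)/def2-SVP in the gas phase for the cyclobutyl member, -89.0 kcal/mol, is higher than that for the pentafluorophenyl member, -92.4 kcal/mol.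

Does the C1-C8 distance at the transition state go along with the barrier in this pair?

In this pair the lower barrier in electronic energy above the complex of the two partners at ωB97M-V/def2-TZVP//B3LYP-D3(BJ)/def2-SVP in the gas phase goes with the longer C1-C8 distance at the transition state.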